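`C[C-:3]([CH:4]=[CH2:6])[N+:5]#[C:8]C>>C[C:3]1=[CH:4][CH2:6][C:8](C)=[N:5]1`

`C[C:8]#[N+:5][C-:3](F)[CH:4]=[CH2:6]>>C[C:8]1=[N:5][C:3](F)=[CH:4][CH2:6]1`

As drawn, from left to right, either reaction is a 1,5-electrocyclisation of a C-vinyl nitrile ylide.

One group separates the two reactants: C3 carries a methyl group in the methyl member and a fluorine atom in the fluoro member. Every other atom is common to both. Each reactant is an open chain with a formal negative charge on C3 and a formal positive charge on N5. C3 also bears a vinyl group, C4 and C6, and N5 is triply bonded to C8, which carries a methyl group of its own. In both reactions one new bond forms, C8-C6, and no bond breaks as drawn. C3-C4 rises to a double bond, C4-C6 drops to a single bond, and the carbon-nitrogen triple bond becomes a double bond. The changed group stands on C3, which lies one atom from C6 through C4 and one atom from C8 through N5. Each product is a neutral ring of five atoms, four carbons and one nitrogen.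

Two barriers that lie 1.0 kcal/mol or less apart count as too close to call; all barriers here are electronic energies in the gas phase; both levels use one set of geometries, optimised at B3LYP-D3(BJ)/def2-SVP; a barrier means, for both members, the height above the reactant at its lowest located minimum.

For the methyl member the barrier at B3LYP-D3(BJ)/def2-SVP is 13.3 kcal/mol, for the fluoro member it is 11.6 kcal/mol; between the two lies a gap of 1.7 kcal/mol, the fluoro member being the lower.

At ωB97M-V/def2-TZVP, the methyl member has a barrier of 10.2 kcal/mol and the fluoro member one of 8.7 kcal/mol; the gap is 1.5 kcal/mol, and the lower barrier is the fluoro member's.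

The barriers move by -3.1 kcal/mol for the methyl member and by -2.9 kcal/mol for the fluoro member between B3LYP-D3(BJ)/def2-SVP and ωB97M-V/def2-TZVP; taken as the fluoro member's barrier less the methyl member's, the gap is -1.7 kcal/mol at B3LYP-D3(BJ)/def2-SVP and -1.5 kcal/mol at ωB97M-V/def2-TZVP, a move of 0.2 kcal/mol.

With 112 pairs of 98 reactions of this class counted, a gap moves by 0.4 kcal/mol in the median where a barrier moves by 2.3 kcal/mol (sizes alone), and by 0.8 kcal/mol or less in eight pairs of ten; among the 57 pairs with a called gap at B3LYP-D3(BJ)/def2-SVP the order is the same at ωB97M-V/def2-TZVP for 44, the other way round for none and too close to call for 13; this pair is one of those counted.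

For a further pair of this class, carry the gap over from B3LYP-D3(BJ)/def2-SVP to ωB97M-V/def2-TZVP unchanged and allow 0.8 kcal/mol, which covers eight cases of ten; the barriers themselves move at least twice as far: 2.3 kcal/mol in the median against 0.4 kcal/mol; the 0.8 kcal/mol comes from the spread of the gaps' moves and says nothing of the error of either level.

The gap of this pair moves by 0.2 kcal/mol, which lies within the 0.8 kcal/mol that covers eight cases of ten; and the order stands: the lower barrier is the fluoro member's at B3LYP-D3(BJ)/def2-SVP and at ωB97M-V/def2-TZVP.

How often such an estimate holds was counted on some computed cases of the class; for further cases it may hold less often.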